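Which bonds change in the step `N#C[C:4]#[N+:5][O-:1].CC(C)(C)[C:9](C1CC1)=[S:6]>>CC(C)(C)[C@:9]1(C2CC2)[O:1][N:5]=[C:4](C#N)[S:6]1`, in what sequence, and at what energy cost?

On the left, a cyano group sits on C4, which is triple-bonded to N5, and N5 carries O1, with a formal positive charge on N5 and a formal negative charge on O1. In the other molecule, C9 bears a tert-butyl group and a cyclopropyl ring and is double-bonded to S6. Partner A is `N#C[C:4]#[N+:5][O-:1]`, which bears O1, C4 and N5, and partner B is `CC(C)(C)[C:9](=[S:6])C1CC1`, which bears S6 and C9. As drawn, from left to right, this step is a 1,3-dipolar cycloaddition of a nitrile oxide to a thiocarbonyl group.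

Two bonds form, C4-S6 and O1-C9, and a ring of five atoms closes through C4, N5, O1, C9 and S6. In the product, S6-C9 is a single bond and C4-N5 a double bond. Do the two new bonds arise in a single passage over one saddle point, or does an intermediate lie between them? Which of them moves along the path ahead of the other?

How long are the forming bonds at the top of the climb? The calculation has 2.43 Å for C4-S6 and 2.50 Å for O1-C9 at the transition state, which compares with C4-S6 at 1.77 Å at the product end of the path and O1-C9 at 1.47 Å. Charges are IAO charges and bond orders are Wiberg bond orders in the IAO basis, at B3LYP-D3(BJ)/def2-SVP. How far has each new bond come? C4-S6 has made 27% of its change in bond order at the transition state, and O1-C9 has made 17% of its change in bond order. The two forming bonds have made 22% of their change in bond order on average, and this is an early transition state. The path has a single stage, and along the path C4-S6 changes before O1-C9.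

Which partner gives electrons on the way up? Partner B has given up 0.11 e of charge at the transition state, and partner A has taken up 0.11 e of charge at the transition state. On the orbital side, the gap from the HOMO of partner B to the LUMO of partner A at B3LYP-D3(BJ)/def2-SVP, 3.5 eV, is smaller than the gap from the HOMO of partner A to the LUMO of partner B at B3LYP-D3(BJ)/def2-SVP, 6.7 eV.

How high is the climb, and where does the step end? Here the level is PBE0-D3(BJ)/def2-TZVP//B3LYP-D3(BJ)/def2-SVP in the gas phase, energies are told in electronic energy and a barrier is measured from the separated molecules, save where something else is named. In the calculation the climb comes out as a barrier of 5.4 kcal/mol in electronic energy above the separated molecules at PBE0-D3(BJ)/def2-TZVP//B3LYP-D3(BJ)/def2-SVP in the gas phase. The step closes with a -40.8 kcal/mol reaction energy in electronic energy between the separate, relaxed molecules of the two sides at PBE0-D3(BJ)/def2-TZVP//B3LYP-D3(BJ)/def2-SVP in the gas phase.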